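How high is the barrier of this step, and how far does that number differ from one level of theory to the next?

Let us read the drawn structures patiently, as they hold the whole question: `Clc1ccc([C:4]#[N+:7][S-:3])cc1.CO[C:6]#[CH:1]>>CO[c:6]1[s:3][n:7][c:4](-c2ccc(Cl)cc2)[cH:1]1`. On the left, C4 carries a para-chlorophenyl group and is joined to N7, and N7 is joined to S3; the formal charges are plus on N7 and minus on S3. In the partner, C6 carries a methoxy group and C1 carries a hydrogen. On the right, S3, N7, C4, C1 and C6 make up a five-membered ring, with the methoxy group still on C6 and the para-chlorophenyl group still on C4. Two new bonds are needed for that ring: C4-C1 forms and S3-C6 forms.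

As drawn, from left to right, this step is a 1,3-dipolar cycloaddition of a nitrile sulfide to an alkyne.

The saddle point of this step and the minima on both sides were optimised at B3LYP-D3(BJ)/def2-SVP. Every other level you meet below is a single point on those geometries. Three things are open. How high does the saddle point lie above the two separated molecules? What does the reaction energy come to? How far does each single point stand from the geometry's own level?

We need one convention for the energies: unless something else is named, an energy here is an electronic energy at B3LYP-D3(BJ)/def2-SVP in the gas phase, and a barrier is counted from the separated molecules. For the saddle point, the calculation arrives at a barrier in electronic energy above the separated molecules at B3LYP-D3(BJ)/def2-SVP in the gas phase that comes to 7.8 kcal/mol. Leaving the dispersion term out of the single point, one finds a barrier in electronic energy above the separated molecules at B3LYP/def2-SVP//B3LYP-D3(BJ)/def2-SVP in the gas phase that comes to 14.2 kcal/mol. Putting the dispersion term back and changing the basis set brings a barrier in electronic energy above the separated molecules at B3LYP-D3(BJ)/def2-TZVP//B3LYP-D3(BJ)/def2-SVP in the gas phase that comes to 9.8 kcal/mol. Two further single points remain, and the first of them returns a barrier in electronic energy above the separated molecules at M06-2X/6-311+G(d,p)//B3LYP-D3(BJ)/def2-SVP in the gas phase that comes to 12.0 kcal/mol. The second of them returns a barrier in electronic energy above the separated molecules at M06-2X/def2-TZVP//B3LYP-D3(BJ)/def2-SVP in the gas phase that comes to 12.7 kcal/mol.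

Now the whole step, from the two molecules to the product. The geometry's own level gives a reaction energy of -87.2 kcal/mol in electronic energy between the separate, relaxed molecules of the two sides at B3LYP-D3(BJ)/def2-SVP in the gas phase. The next two single points come out with a reaction energy of -79.9 kcal/mol in electronic energy between the separate, relaxed molecules of the two sides at B3LYP/def2-SVP//B3LYP-D3(BJ)/def2-SVP in the gas phase and a reaction energy of -84.3 kcal/mol in electronic energy between the separate, relaxed molecules of the two sides at B3LYP-D3(BJ)/def2-TZVP//B3LYP-D3(BJ)/def2-SVP in the gas phase. The remaining two come out with a reaction energy of -85.9 kcal/mol in electronic energy between the separate, relaxed molecules of the two sides at M06-2X/6-311+G(d,p)//B3LYP-D3(BJ)/def2-SVP in the gas phase and a reaction energy of -86.9 kcal/mol in electronic energy between the separate, relaxed molecules of the two sides at M06-2X/def2-TZVP//B3LYP-D3(BJ)/def2-SVP in the gas phase.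

That leaves your second question, the distance between the levels for the barrier. Take the dispersion term on its own: at B3LYP-D3(BJ)/def2-SVP, in electronic energy, the D3(BJ) dispersion term lowers the barrier, counted from the separated molecules, by 6.4 kcal/mol. With the basis set changed, set against B3LYP-D3(BJ)/def2-SVP, B3LYP-D3(BJ)/def2-TZVP//B3LYP-D3(BJ)/def2-SVP raises the barrier, counted from the separated molecules, by 2.1 kcal/mol, both in electronic energy in the gas phase. Among the two remaining single points, set against B3LYP-D3(BJ)/def2-SVP, M06-2X/6-311+G(d,p)//B3LYP-D3(BJ)/def2-SVP raises the barrier, counted from the separated molecules, by 4.2 kcal/mol, both in electronic energy in the gas phase. And finally, set against B3LYP-D3(BJ)/def2-SVP, M06-2X/def2-TZVP//B3LYP-D3(BJ)/def2-SVP raises the barrier, counted from the separated molecules, by 5.0 kcal/mol, both in electronic energy in the gas phase.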